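I start with what is drawn: `C/[CH:9]=[CH:8]\[CH2:1][O:2]/[CH:4]=[CH:6]/OC(F)(F)F`. A methyl group sits on C9. C9 is double-bonded to C8, and C8 is joined to C1, a methylene end tied to O2. O2 is bonded to C4, and C4 is double-bonded to C6. C6 bears the trifluoromethoxy group. So each end of the chain has one substituent: methyl on C9, trifluoromethoxy on C6. The double bond between C8 and C9 is cis. The one between C4 and C6 is trans.

What has to change? C6-C9 forms. O2-C1 breaks. C4-O2 rises to a double bond, and so does C1-C8. C6-C4 drops to a single bond, and so does C8-C9. I commit to that list.

Now the fork. Both paths make and break these same bonds. They go by two names, chair and boat, after the shape of the ring of six atoms at the transition state. Each ends in its own product: the chair path in `[CH2:1]=[CH:8][C@H:9](C)[C@@H:6]([CH:4]=[O:2])OC(F)(F)F`, the boat path in `[CH2:1]=[CH:8][C@@H:9](C)[C@@H:6]([CH:4]=[O:2])OC(F)(F)F`. The two products differ in the configuration at C9.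

What should the shape do? The forecaster reasoned, mistakenly, that a chair would keep the methyl on C9 and the trifluoromethoxy group on C6 apart; with these double bonds, a chair holds them gauche. The forecaster argued, again mistakenly, that a boat would bring those two groups close to each other; in a boat each eclipses a hydrogen, and they lie further apart than in a chair. It reasoned that the boat would also suffer from eclipsing at the forming bond. The forecaster thought that the cis methyl would penalize both shapes and would shrink the gap between them. The forecaster expected that the chair path would have the lower barrier. It guessed a size for that gap as well.

Barriers are counted from the reactant at its lowest located minimum; unless something else is named they are given in electronic energy, in the gas phase, at ωB97M-V/def2-TZVP//B3LYP-D3(BJ)/def2-SVP. The blind forecast that the chair path would have the lower barrier holds: the barrier in electronic energy above the reactant at its lowest located minimum at ωB97M-V/def2-TZVP//B3LYP-D3(BJ)/def2-SVP in the gas phase on the boat path, 37.4 kcal/mol, is higher than that on the chair path, 29.6 kcal/mol. On the size of the separation, the blind forecast of 3.5 kcal/mol for the gap by which the chair path would lie below the other, both barriers taken in electronic energy above the reactant at its lowest located minimum at ωB97M-V/def2-TZVP//B3LYP-D3(BJ)/def2-SVP in the gas phase, came out 4.3 kcal/mol too small.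

Now the verdict on the two paths. The chair path is favoured over the boat path, of the paths computed, and the barrier in electronic energy above the reactant at its lowest located minimum at ωB97M-V/def2-TZVP//B3LYP-D3(BJ)/def2-SVP in the gas phase of the chair path lies 7.8 kcal/mol below that of the boat path.

I check the product end next. The reaction energy in electronic energy between the separate, relaxed molecules of the two sides at ωB97M-V/def2-TZVP//B3LYP-D3(BJ)/def2-SVP in the gas phase on the boat path, -19.9 kcal/mol, and that on the chair path, -20.5 kcal/mol, are about the same.

Then I go inside the two transition states. Charges are IAO charges and bond orders are Wiberg bond orders in the IAO basis, at B3LYP-D3(BJ)/def2-SVP. I start with O2-C1, the bond that breaks, on the chair path. O2-C1 stands at 57% of its change in bond order at the chair transition state. O2-C1 is further along than C6-C9 at the chair transition state.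

Now the same question for the boat. O2-C1 stands at 64% of its change in bond order at the boat transition state, and at the boat transition state, C6-C9 is less advanced than O2-C1.

I set the two shares beside each other: the share of its change in bond order that O2-C1 has made at the boat transition state, 64%, is larger than that at the chair transition state, 57%.

What about the forming bond and the charges? The two paths are about the same in the share of its change in bond order that C6-C9 has made, the charge on C6, the charge on O2, the charge on C1 and the charge on C9, all at the transition state.

I still need the place of each saddle point along its path. Here the transition state is central in both paths.

Last I take the barriers from the geometry calculations. The barrier in electronic energy above the reactant at its lowest located minimum at B3LYP-D3(BJ)/def2-SVP in the gas phase on the chair path, 23.0 kcal/mol, is lower than that on the boat path, 29.6 kcal/mol.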